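What has to happen in this step, and how high is its barrier: `n1n(c(cc1C)C)Cc1sc(C(=O)N(C[CH:8]=[CH2:9])c2[c:3]cc(-c3ccccc3)cc2C)cc1>>C(=O)(c1ccc(Cn2c(C)cc(C)n2)s1)N1C[C@H:8]([CH2:9])[c:3]2cc(cc(c12)C)-c1ccccc1`?

Let us begin with the bonds. C8-C3 forms, and it is the one new bond; no bond breaks outright. C9-C8, a double bond in the reactant, falls to a single bond.

Now look at the groups around those atoms. C3 is a ring carbon of the aryl group; it carries the unpaired electron and bears no hydrogen. One neighbour of C3 is the ring carbon that holds the amide nitrogen, and the other is a ring carbon with a hydrogen. That nitrogen carries the allyl group, whose methylene links it to C8. C8 bears one hydrogen, and C9 is the terminal methylene. In the product, C9 carries the unpaired electron and stands outside the new ring.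

What happens here is an attack of an aryl radical on an allyl group that makes a five-membered ring.

Two questions about geometry are open. How far apart are C8 and C3 in the transition state? And what has become of C9-C8 there? The transition state shows a C8-C3 separation of 2.28 Å in the transition state and C9-C8 measuring 1.35 Å in the transition structure. For comparison, the computation shows a C9-C8 separation of 1.32 Å in the path's first minimum. Opposite that stand C9-C8 measuring 1.48 Å at the path's end and C8-C3 measuring 1.52 Å at the path's end.

Next come the energies. A word on what they mean: counting starts at the reactant-side minimum, with gas-phase electronic energy. OrbMol v2 (a neural network potential) provided both energies and geometries.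

How high is the barrier? The climb comes out as a barrier that comes to 4.9 kcal/mol. And where does the step finish? The calculation places it at a -31.1 kcal/mol reaction energy between the minima at either end. A single starting conformer stands behind the barrier. The potential imitates ωB97M-V/def2-TZVPD.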